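Look at `C[C:4](N/[CH:3]=[CH:9]/N)=[O:5]>>C[C@:4]12N[C@H:3]1[C@H:9](N)[O:5]2` and name the bonds to be made and broken: C4-C3 and C9-O5 form, and C3-C9 and C4-O5 each drop to a single bond. The steps of one class all share one pattern of changing bonds between the same elements; in this step a carbon-carbon bond forms, a carbon-oxygen bond forms, a carbon-carbon double bond becomes a single bond and a carbon-oxygen double bond becomes a single bond; the members are steps that start from one molecule, taken from a public data set and computed anew. The sorting looks at the changing bonds and at which of them share an atom, at nothing beyond in the molecule; the members hold up to 9 non-hydrogen atoms.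

What are you starting from? It is an amide: C4 is the carbonyl carbon, doubly bonded to O5, and it carries a methyl group and the amide nitrogen. That nitrogen is bonded to C3, and C3 is doubly bonded to C9, which gives you an alkene with a nitrogen at each end. C3 has the amide nitrogen and one hydrogen; C9 has an amino group and one hydrogen.

How do the ends meet? C4 bonds to C3 and O5 bonds to C9, and at the saddle point the reacting atoms C4, C3, C9 and O5 form a ring of four atoms.

What do you get? The product is a bicycle of two rings sharing the new C4-C3 bond: a three-membered ring of C4, the nitrogen and C3, and a four-membered ring of C4, C3, C9 and O5. C4 now bears the methyl group, the nitrogen, C3 and O5, and O5 is an ether oxygen between C4 and C9.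

Geometries from B3LYP-D3(BJ)/def2-SVP; on them electronic energies in the gas phase, barriers from the minimum at the reactant end of the path. The barrier of this step: 73.6 kcal/mol at B3LYP-D3(BJ)/def2-SVP; 67.9 kcal/mol at ωB97M-V/def2-TZVP; the move, -5.7 kcal/mol. Its class, 118 steps computed alike, has a median of -2.7 kcal/mol for that change, with eight of ten from -4.7 kcal/mol to -1.2 kcal/mol: this step lies under the lower end of that span. What carries over to a next step computed alike is the barrier at B3LYP-D3(BJ)/def2-SVP plus the class's median, with an allowance of 2.0 kcal/mol, as an estimate of the barrier at ωB97M-V/def2-TZVP: it held in eight of ten or more of these steps. This step's own barriers, 73.6 kcal/mol at B3LYP-D3(BJ)/def2-SVP and 67.9 kcal/mol at ωB97M-V/def2-TZVP, differ by 5.7 kcal/mol; with the median added the sum reads 70.9 kcal/mol and misses by 3.0 kcal/mol: outside the allowance. This step is one of the 118 steps counted.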